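`CC(C)C[S@@H+:5][Si-:1](C)C`

Which bonds have to be made and broken? Si1-H5 and S5-H5, and you can read them off this reaction: `CC(C)C[S@@H+:5][Si-:1](C)C>>CC(C)C[S:5][SiH:1](C)C`. As drawn, from left to right, this step is a shift of a hydrogen from sulfur to silicon in the Lewis adduct of a silylene with a single thiol molecule, the second half of the insertion into the S-H bond, computed in the gas phase. What do you have on the left? It is one molecule, and S5 has three neighbours: H5, Si1 and the methylene carbon of an isobutyl group. This sulfur bears a formal positive charge. And Si1? Its three neighbours are S5 and two methyl groups, and it bears a formal negative charge. The two charges stand on neighbouring atoms, and the molecule as a whole is neutral. What happens to H5? S5-H5 breaks and Si1-H5 forms in the same step. On the right you have a molecule with no formal charges: Si1 now bears the former H5 as its fourth neighbour, and S5 is left with two neighbours.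

Harmonic frequencies, geometries and energies all come from B3LYP-D3(BJ)/def2-SVP; an ideal gas, 1 atm, 298.15 K; both barriers are heights above the reactant at its lowest located minimum; throughout this class one molecule passes through the saddle point. The Gibbs free energy of activation is the electronic barrier plus the changes in zero-point energy and thermal enthalpy, plus the entropy term, which is minus the temperature times the change in entropy. This step has an electronic barrier of 10.5 kcal/mol; in free energy it stands at 7.7 kcal/mol: a correction of -2.8 kcal/mol. A lone molecule gives up neither its translation nor much of its rotation on the way up, so the entropy term stays small: -0.5 kcal/mol. Four in five of 141 counted steps of the class show a correction from -2.8 kcal/mol to -1.7 kcal/mol, median -2.2 kcal/mol; this step's correction lies at the lower end of that range. An estimate for a further step of the class: its electronic barrier with 2.2 kcal/mol taken off, give or take 0.6 kcal/mol; at least four counted steps in five bear that out. On this step the rule predicts 8.3 kcal/mol, the calculation finds 7.7 kcal/mol, 0.6 kcal/mol away, inside the margin.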